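Which bonds have to be made and broken in `C[C:1](=[CH2:2])[C:9](F)=[CH2:3].FC(F)C[CH:6]=[O:5]>>C[C:1]1=[C:9](F)[CH2:3][O:5][C@@H:6](CC(F)F)[CH2:2]1`? Two bonds form, C2-C6 and C3-O5. On the drawing, C6-O5 drops to a single bond, C2-C1 drops to a single bond, C9-C3 drops to a single bond, and C1-C9 rises to a double bond. C1 carries the methyl group and C9 carries the fluorine, and the drawn product is a ring of six atoms holding C1, C9, C3, O5, C6 and C2. As drawn, from left to right, this step is a hetero-Diels-Alder reaction of a diene with a heterodienophile.

What has to be known next is where the structures come from. The saddle point and the minima on both sides were optimised at B3LYP-D3(BJ)/def2-SVP, and each other level here is a single point on those geometries. At the saddle point the reacting atoms form a ring of six atoms, and the shape is exo. How high is the barrier, what separates the two sides in energy, and how much of each number belongs to the level?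

Unless something else is named, barriers are counted from the separated molecules and given in electronic energy, in the gas phase, at B3LYP-D3(BJ)/def2-SVP. On that footing the saddle point has a barrier that comes to 18.7 kcal/mol in electronic energy above the separated molecules at B3LYP-D3(BJ)/def2-SVP in the gas phase. The two sides are separated by a reaction energy that comes to -29.6 kcal/mol in electronic energy between the separate, relaxed molecules of the two sides at B3LYP-D3(BJ)/def2-SVP in the gas phase.

Can the basis set stay while the level changes? The calculation gives a barrier that comes to 25.9 kcal/mol in electronic energy above the separated molecules at B3LYP/def2-SVP//B3LYP-D3(BJ)/def2-SVP in the gas phase, paired with a reaction energy that comes to -24.1 kcal/mol in electronic energy between the separate, relaxed molecules of the two sides at B3LYP/def2-SVP//B3LYP-D3(BJ)/def2-SVP in the gas phase. Set against B3LYP-D3(BJ)/def2-SVP, B3LYP/def2-SVP//B3LYP-D3(BJ)/def2-SVP raises the barrier, counted from the separated molecules, by 7.2 kcal/mol; both barriers are in electronic energy in the gas phase.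

And what if only the basis set is exchanged? Now there is a barrier that comes to 17.7 kcal/mol in electronic energy above the separated molecules at B3LYP-D3(BJ)/6-31G(d)//B3LYP-D3(BJ)/def2-SVP in the gas phase, paired with a reaction energy that comes to -29.4 kcal/mol in electronic energy between the separate, relaxed molecules of the two sides at B3LYP-D3(BJ)/6-31G(d)//B3LYP-D3(BJ)/def2-SVP in the gas phase. Set against B3LYP-D3(BJ)/def2-SVP, B3LYP-D3(BJ)/6-31G(d)//B3LYP-D3(BJ)/def2-SVP moves the barrier, counted from the separated molecules, by 1.0 kcal/mol: the two values count as about the same; both barriers are in electronic energy in the gas phase.

What does a different functional give on the original basis set? The answer is a barrier that comes to 22.3 kcal/mol in electronic energy above the separated molecules at ωB97X-D/def2-SVP//B3LYP-D3(BJ)/def2-SVP in the gas phase, paired with a reaction energy that comes to -35.1 kcal/mol in electronic energy between the separate, relaxed molecules of the two sides at ωB97X-D/def2-SVP//B3LYP-D3(BJ)/def2-SVP in the gas phase. Set against B3LYP-D3(BJ)/def2-SVP, ωB97X-D/def2-SVP//B3LYP-D3(BJ)/def2-SVP raises the barrier, counted from the separated molecules, by 3.6 kcal/mol; both barriers are in electronic energy in the gas phase.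

One test remains, with functional and basis set both exchanged. Here the saddle point has a barrier that comes to 26.7 kcal/mol in electronic energy above the separated molecules at M06-2X/def2-TZVP//B3LYP-D3(BJ)/def2-SVP in the gas phase, paired with a reaction energy that comes to -29.9 kcal/mol in electronic energy between the separate, relaxed molecules of the two sides at M06-2X/def2-TZVP//B3LYP-D3(BJ)/def2-SVP in the gas phase. Set against B3LYP-D3(BJ)/def2-SVP, M06-2X/def2-TZVP//B3LYP-D3(BJ)/def2-SVP raises the barrier, counted from the separated molecules, by 8.0 kcal/mol; both barriers are in electronic energy in the gas phase.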